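`O=C[CH:2]=[CH2:10].C[C:7](=[O:9])[O:6][OH:3]`

Let us write the bonds on the board. C10-O3 forms and C2-O3 forms, and these two close the three-membered ring of the epoxide. H3-O9 forms as well. O3-H3 breaks and O3-O6 breaks. The alkene partner is `O=C[CH:2]=[CH2:10]`, with the aldehyde group on C2 and a methylene end at C10. The peracid is `C[C:7](=[O:9])[O:6][OH:3]`, where O3 is the outer oxygen, bonded to H3 on one side and to O6 on the other. The products are `O=C[C@@H:2]1[CH2:10][O:3]1` and `C[C:7]([OH:9])=[O:6]`. In the drawn structures C10-C2 drops to a single bond, and within the acid group the double bond moves over from O9 to O6. The saddle point we are discussing has the aldehyde carbonyl group s-trans to the reacting C10-C2 double bond.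

What is open? O3 has two carbons to reach: which of them does it bind when? Where along the way does the peroxide link give out, and where does H3 cross to O9? Where does the transition state lie, and how high?

We need conventions for what comes next: by bond order is meant the Wiberg bond order in the IAO basis, by charge the IAO charge. And for the energies, the level is B3LYP-D3(BJ)/def2-SVP in the gas phase and the energies are given in electronic energy, unless something else is named; a barrier is counted from the complex of the two partners.

Now we walk the path from the reactant end. At our opening stop we look at the two distances from O3 to the carbons, at the peroxide link, and at where H3 stands between its two oxygens. 26% into the stretch of the path in which the bonds change, the electronic energy at B3LYP-D3(BJ)/def2-SVP in the gas phase stands at 18.3 kcal/mol above the complex of the two partners; C10-O3 is 2.02 Å long (bond order 0.24), C2-O3 is 2.36 Å long (0.14), H3-O9 is 1.63 Å long (0.14), O3-H3 is 1.01 Å long (0.72), O3-O6 is 1.66 Å long (0.74).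

Where is the top from here? In the calculation, the transition state lies at 41% of the stretch of the path in which the bonds change. The height of that top comes out as a barrier of 21.6 kcal/mol in electronic energy above the complex of the two partners at B3LYP-D3(BJ)/def2-SVP in the gas phase. On the same geometries, the second method returns a barrier of 32.7 kcal/mol in electronic energy above the complex of the two partners at ωB97M-V/def2-TZVP//B3LYP-D3(BJ)/def2-SVP in the gas phase.

Next, the two carbons. As for the ring closure, along the path C10-O3 changes before C2-O3. What about the peroxide link relative to the methylene end? Here along the path C10-O3 and O3-O6 change together. The proton is the remaining question. For it, along the path O3-O6 changes before O3-H3, and along the path H3-O9 and O3-H3 change together.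

Is there any resting place between these events? The computed profile says that the path runs in one stage.

Finally we go to the product end and look at the same five contacts again, in particular at C2-O3 and at which oxygen now holds H3. 97% into the stretch of the path in which the bonds change, the electronic energy at B3LYP-D3(BJ)/def2-SVP in the gas phase stands at 20.1 kcal/mol below the complex of the two partners; C10-O3 is 1.41 Å long (bond order 0.96), C2-O3 is 1.75 Å long (0.75), H3-O9 is 1.00 Å long (0.71), O3-H3 is 1.60 Å long (0.15), O3-O6 is 2.27 Å long (0.05).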